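The two reactions differ in one group on the alkyne, and everything else stays put. In both, the ketene `O=C=C(Cl)Cl` meets a terminal alkyne. In the fluoro member that alkyne is `C#CCF`, and the reaction as drawn, with the reacting atoms labelled, is `O=[C:3]=[C:2](Cl)Cl.FC[C:4]#[CH:5]>>O=[C:3]1[C:2](Cl)(Cl)[CH:5]=[C:4]1CF`. In the acetoxymethyl member the alkyne is `C#CCCOC(C)=O`, and the product is `CC(=O)OCCC1=CC(Cl)(Cl)C1=O`.

Reading the drawings as someone who makes such rings, I see a four-membered ring with a ketone in it on each side of the pair. Two bonds form. C5, the end carbon with its hydrogen, bonds to C2, which holds both chlorines, and that new bond is C2-C5. C4 bonds to C3, the carbonyl carbon of the ketene, and that new bond is C3-C4. C2-C3 drops to a single bond, and C4-C5 drops from a triple to a double bond.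

Now the change itself. C4 carries a methylene carbon in both members. On that methylene the one member has a fluorine and the other has an acetoxymethyl group. The varied group therefore stands one carbon away from C4, a reacting atom, and it touches none of the bonds that form.

What does that do to the barrier? Does the transition state look different from one member to the other? Do the charges on the alkyne carbons move, and does the step end at a different energy?

Start with the barrier. What follows is electronic energy at ωB97M-V/def2-TZVP on geometries from B3LYP-D3(BJ)/def2-SVP in the gas phase, with each barrier counted from the separated molecules, wherever nothing else is named. In the calculation, going from the acetoxymethyl member to the fluoro member raises the barrier in electronic energy above the separated molecules at ωB97M-V/def2-TZVP//B3LYP-D3(BJ)/def2-SVP in the gas phase by 3.4 kcal/mol, from 16.7 kcal/mol to 20.1 kcal/mol.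

Next, the transition state of each member. The bond orders are of Wiberg's kind, in the IAO basis and the charges are IAO charges, at B3LYP-D3(BJ)/def2-SVP. As for its place on the path, the transition state is early in both members.

The bond to look at is C3-C4, on the carbon that carries the methylene, with C2-C5 as its partner at the other end of the alkyne. In the optimised structures, at the transition state of the fluoro member, C3-C4 is further along than C2-C5. Turning to the other member, at the transition state of the acetoxymethyl member, C2-C5 is less advanced than C3-C4. Set member against member, the two members are about the same in the share of its change in bond order that C2-C5 has made, the share of its change in bond order that C3-C4 has made, the charge on C2 and the charge on C3, all at the transition state.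

That leaves the two alkyne carbons. On the carbon bearing the methylene, the charge on C4 at the transition state of the acetoxymethyl member, 0.03 e, is more positive than that at the transition state of the fluoro member, 0.00 e. At the terminal end, the charge on C5 at the transition state of the fluoro member, -0.07 e, is more positive than that at the transition state of the acetoxymethyl member, -0.10 e.

Where does the step end? Once the ring is closed, the reaction energy in electronic energy between the separate, relaxed molecules of the two sides at ωB97M-V/def2-TZVP//B3LYP-D3(BJ)/def2-SVP in the gas phase for the acetoxymethyl member, -56.7 kcal/mol, and that for the fluoro member, -56.0 kcal/mol, are about the same.

The barriers come in a second pair as well, and the barrier in electronic energy above the separated molecules at B3LYP-D3(BJ)/def2-SVP in the gas phase for the fluoro member, 13.2 kcal/mol, is higher than that for the acetoxymethyl member, 8.4 kcal/mol.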